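At the reactant end of the path, before any bond has started to change, stand the two molecules of this step: `[CH2:6]=[O+:4][O-:9].COC(=O)O[CH:1]=[CH2:3]>>COC(=O)O[C@@H:1]1[CH2:6][O:4][O:9][CH2:3]1`. As drawn, from left to right, this step is a 1,3-dipolar cycloaddition of a carbonyl oxide to an alkene.

What is the carbonyl oxide here? It is a chain of three heavy atoms. C6 is a methylene carbon with two hydrogens and a double bond to O4. O4 bears the formal positive charge and is singly bonded to O9. O9 is the terminal atom of the chain and bears the formal negative charge. Hydrogens are all that C6 carries, and neither oxygen bears a group of any kind.

What is the alkene? Its double bond is C1-C3. C3 is a bare methylene end with two hydrogens. C1 carries one hydrogen and one oxygen, and that oxygen belongs to a carbonate group. It is bonded on to a carbonyl carbon, and the other single-bonded oxygen of that carbon carries a methyl group.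

Which bonds must form? C6 joins C1 in the new bond C6-C1, and O9 joins C3 in the new bond O9-C3. The methylene carbon of the carbonyl oxide thus goes to the alkene carbon that bears the carbonate group, and the terminal oxygen goes to the methylene end of the alkene.

What becomes of the two double bonds? C6-O4 drops to a single bond. C1-C3 drops to a single bond. Each of these atom pairs stays bonded, and the formal charges on O4 and O9 are gone in the drawn product. The carbonate group is drawn the same on both sides of the arrow.

Which groups stand at the reacting atoms? Four atoms take part: C6 and O9 at the two ends of the carbonyl oxide, C1 and C3 in the alkene. Of these four, C1 alone bears a substituent other than hydrogen, the carbonate group through its oxygen.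

What does the product look like? It holds a ring of five atoms, three carbons and two oxygens. Going round it, the atoms are C1, C6, O4, O9, C3 and back to C1. The two oxygens are neighbours, and C1 is drawn with its hydrogen and the carbonate group.

A bond's progress is the share made of its change in Wiberg bond order from end to end of the path; the energies, electronic, in the gas phase, at B3LYP-D3(BJ)/def2-SVP, count from the complex of the two partners. This step's barrier is 2.0 kcal/mol and its reaction energy -59.1 kcal/mol. The saddle point in numbers: C6-C1 2.38 Å (bond order 0.24) and O9-C3 2.31 Å (bond order 0.23).

On the mean the two forming bonds have come 21% of their way at the saddle point; the 66 steps of its class computed alike show a median of 21%, eight of ten between 17% and 27%: this step lies inside that span. Up to a reaction energy of -52.5 kcal/mol, their median, these steps make up the more downhill half, with saddle points at a median of 20%; the other half at 25%: in this class the bonds have come less far at the saddle points of the more downhill steps; this step is of the more downhill half. From class to class: of the 154 classes computed alike, the third whose median reaction energies are the most downhill (-108.0 kcal/mol to -35.0 kcal/mol) has its classes' saddle points at a median of 26%, the middle third 39%, the third at the uphill end (-10.0 kcal/mol to +38.3 kcal/mol) 51%; this step's class, at -52.5 kcal/mol, is of the first third; for related steps textbooks know this direction, the more downhill the earlier the saddle point, as the Hammond postulate. Eight of ten or more of the steps of this step's class keep within 6 points of its median; allow for as much on a next step of the class; less far the more downhill that next step is.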